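I begin with what the forecaster could see: the structures, the bonds that change, the level, the medium. What it could not see was any number from the calculation. So I write the step down in full: `COC(=O)[N:2]=[N+:9]=[N-:5].CCC(=O)[C:7](C)=[CH2:4]>>CCC(=O)[C@@:7]1(C)[N:2](C(=O)OC)[N:9]=[N:5][CH2:4]1`. The step drawn here, read from left to right, is a 1,3-dipolar cycloaddition of an azide to an alkene. Partner A is `COC(=O)[N:2]=[N+:9]=[N-:5]`, which bears N2, N5 and N9, and partner B is `[CH2:4]=[C:7](C)C(=O)CC`, which bears C4 and C7.

I read the labels one at a time. N2 carries the ester group. N9 sits between N2 and N5. N5 is the terminal nitrogen. C4 is the methylene end of the double bond. C7 is the other end, and it carries a methyl group and an acyl group with a ketone carbonyl. Two bonds form: N2-C7 and N5-C4. C7-C4 drops to a single bond, and so does N2-N9. In the drawn product the ring has five atoms: N2, N9, N5, C4 and C7. C7 becomes a quaternary carbon.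

Now the reasoning from the structures alone. The forecaster reasoned that both partners were electron-poor. It thought the ester group would lower the orbitals of the azide. It thought the ketone on C7 would lower those of the alkene. It concluded that neither pairing of frontier orbitals would be strongly favourable. It expected the two groups on C7 to add to the barrier, and it expected the quaternary centre to add to it as well.

The forecaster then turned to the two lengths. The forecaster mistook N5 for the nucleophilic end of the dipole, which in an azide is the substituted nitrogen, N2. It reasoned that the ketone would polarise the open terminus C4 positive. It expected N5-C4 to be the shorter forming bond at the transition state. It expected N2-C7 to stay the longer one, since that bond joins the ester-bearing nitrogen to the substituted carbon. It expected both forming bonds to stay long next to their final single-bond lengths. It concluded that the transition state should lie early on the path.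

I turn to the calculation. The saddle point carries a single imaginary frequency of 324i cm-1. The reacting atoms form a ring of five there, and the shape is s-cis: the oxygen of the non-reacting carbonyl group stands on the same side of its bond to C7 as the double bond C7-C4.

I take the forming bond at the ester-bearing nitrogen now. The optimised structure has an N2-C7 distance of 2.23 Å at the transition state. The forecast of 2.35 Å for N2-C7 was 0.12 Å too long, which counts as a hit. The methylene end comes next. There the saddle point has an N5-C4 distance of 2.04 Å. The forecast of 2.10 Å for N5-C4 was 0.06 Å too long, which counts as a hit. N5-C4 at the transition state, 2.04 Å, is shorter than N2-C7, 2.23 Å. The ring in the product closes with an N2-C7 distance of 1.48 Å at the product end of the path and an N5-C4 distance of 1.48 Å.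

What moves across the saddle point? N2-C7 makes up 28% of the stretching of the two forming bonds in the imaginary mode, and N5-C4 makes up 72% of the stretching of the two forming bonds in the imaginary mode.

Bond orders now. Bond orders are Wiberg bond orders in the IAO basis and charges are IAO charges, at B3LYP-D3(BJ)/def2-SVP. The two new bonds stand at N2-C7 with a bond order of 0.25 at the transition state and N5-C4 with a bond order of 0.42. The bonds inside the partners come to N2-N9 with a bond order of 1.34, C7-C4 with a bond order of 1.47 and N9-N5 with a bond order of 2.12.

I set each charge beside its reactant value. Beside -0.30 e on N2 at the reactant end of the path stands -0.23 e on N2 at the transition state. For the terminal nitrogen I write -0.09 e on N5 at the reactant end of the path and -0.10 e on N5 at the transition state. For the substituted carbon I write -0.03 e on C7 at the reactant end of the path and 0.03 e on C7 at the transition state. The methylene carbon has -0.26 e on C4 at the reactant end of the path and -0.26 e on C4 at the transition state.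

How far have the new bonds come? N2-C7 has covered 27% of the way to its product bond order, and N5-C4 has covered 42% of the way to its product bond order. On average the two forming bonds stand at 35% of their change in bond order. The blind forecast that the transition state would be early holds: this is an early transition state. Along the path the bonds change in one stage.

Energies are what remain. Energies are given in electronic energy at M06-2X/def2-TZVP//B3LYP-D3(BJ)/def2-SVP in the gas phase and a barrier is counted from the separated molecules, unless something else is named. For the whole step I note a reaction energy of -27.1 kcal/mol in electronic energy between the separate, relaxed molecules of the two sides at M06-2X/def2-TZVP//B3LYP-D3(BJ)/def2-SVP in the gas phase. Then the orbitals of the two partners. The gap from the HOMO of partner B to the LUMO of partner A at B3LYP-D3(BJ)/def2-SVP, 5.3 eV, is smaller than the gap from the HOMO of partner A to the LUMO of partner B at B3LYP-D3(BJ)/def2-SVP, 6.7 eV. Now I split the cost of reaching the saddle point. The 25.5 kcal/mol of electronic energy to distort partner A, the 8.2 kcal/mol of electronic energy to distort partner B and the electronic interaction energy of -22.7 kcal/mol between them add up to the barrier of 11.0 kcal/mol in electronic energy above the separated molecules at B3LYP-D3(BJ)/def2-SVP in the gas phase.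

Does a surrounding medium move the barrier? I try one continuum treatment. The barrier, counted from the separated molecules, rises by 1.6 kcal/mol on the way from the gas phase into a conductor-like polarizable continuum model of acetonitrile, at B3LYP-D3(BJ)/def2-SVP, in electronic energy. A second treatment of that medium comes next. The barrier, counted from the separated molecules, moves by 0.1 kcal/mol on the way from the gas phase into the SMD (solvation model based on density) continuum model of acetonitrile, at B3LYP-D3(BJ)/def2-SVP, in electronic energy: the two values count as about the same. I repeat both treatments with the other medium. The barrier, counted from the separated molecules, moves by 0.9 kcal/mol on the way from the gas phase into a conductor-like polarizable continuum model of toluene, at B3LYP-D3(BJ)/def2-SVP, in electronic energy: the two values count as about the same. The barrier, counted from the separated molecules, moves by 0.2 kcal/mol on the way from the gas phase into the SMD (solvation model based on density) continuum model of toluene, at B3LYP-D3(BJ)/def2-SVP, in electronic energy: the two values count as about the same.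

The height itself is the last thing I commit to. With the saddle point and the minima on both sides kept as optimised at B3LYP-D3(BJ)/def2-SVP, the barrier in electronic energy above the separated molecules in the gas phase comes to 11.0 kcal/mol at B3LYP-D3(BJ)/def2-SVP, 18.6 kcal/mol at M06-2X/6-311+G(d,p), 15.8 kcal/mol at PBE0-D3(BJ)/def2-TZVP, 15.7 kcal/mol at ωB97X-D/def2-SVP and 22.4 kcal/mol at M06-2X/def2-TZVP. The blind forecast of 22.5 kcal/mol for the barrier in electronic energy above the separated molecules at M06-2X/def2-TZVP//B3LYP-D3(BJ)/def2-SVP in the gas phase was 0.1 kcal/mol too high, which counts as a hit.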